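Two paths leave from the same two molecules, and what differs between them is the way the ends are paired. One molecule is `c1ccc([N-:5][N+:2]#[CH:1])cc1`: a chain of three atoms, C1, N2 and N5, with the phenyl group on N5, a formal negative charge on N5 and a formal positive charge on N2. The other is `C[C:7]#[C:8]Br`, whose triple bond C7-C8 carries the methyl group on C7 and the bromine on C8.

What has to be known at the outset is how these two can be joined. Two new bonds are needed, one at each end of the chain, and there are two ways of pairing the ends. On the bromo-bearing carbon at carbon path, C1 bonds to C8 and N5 bonds to C7: `c1ccc([N-:5][N+:2]#[CH:1])cc1.C[C:7]#[C:8]Br>>C[c:7]1[n:5](-c2ccccc2)[n:2][cH:1][c:8]1Br`. The bromine then stands on the ring carbon between C1 and C7, and the methyl-bearing carbon is bonded to N5, as in `C[c:7]1[c:8](Br)[cH:1][n:2][n:5]1-c1ccccc1`. On the bromo-bearing carbon at nitrogen path the pairing is crossed, with C1 bonding to C7 and N5 bonding to C8: `c1ccc([N-:5][N+:2]#[CH:1])cc1.C[C:7]#[C:8]Br>>C[c:7]1[cH:1][n:2][n:5](-c2ccccc2)[c:8]1Br`. Here the bromine stands on the ring carbon bonded to N5, the nitrogen with the phenyl group, as in `Cc1cnn(-c2ccccc2)c1Br`.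

Each product holds a five-membered ring of N5, N2, C1, C7 and C8, and the two differ in which ring carbons carry the methyl group and the bromine. C1-N2 and C7-C8 are drawn as triple bonds in the starting molecules, and neither remains one in the ring.

Several things are open. How far have the new bonds come at each transition state? How high is each barrier? Does either pairing have the edge, and by how much? On each path the reacting atoms of the transition state form a ring of five atoms, and that shape alone answers none of these questions.

A yardstick comes in here. By bond order is meant the Wiberg bond order in the IAO basis, at B3LYP-D3(BJ)/def2-SVP. Take the bromo-bearing carbon at carbon path and ask how much of each new bond exists at its saddle point. In the calculation, C1-C8 has covered 17% of the way to its product bond order at the transition state of the bromo-bearing carbon at carbon path, and N5-C7 has covered 10% of the way to its product bond order.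

The crossed pairing faces the same question. For its two new bonds, the optimised structure gives this answer: C1-C7 has covered 17% of the way to its product bond order at the transition state of the bromo-bearing carbon at nitrogen path, and N5-C8 has covered 12% of the way to its product bond order.

Shares of a bond order are one thing, and the height of each barrier is the next thing to establish. Unless something else is named, barriers are counted from the separated molecules and given in electronic energy, in the gas phase, at ωB97M-V/def2-TZVP//B3LYP-D3(BJ)/def2-SVP. In the calculation, going from the bromo-bearing carbon at nitrogen path to the bromo-bearing carbon at carbon path lowers the barrier in electronic energy above the separated molecules at ωB97M-V/def2-TZVP//B3LYP-D3(BJ)/def2-SVP in the gas phase by 1.7 kcal/mol, from 10.9 kcal/mol to 9.2 kcal/mol. By that gap, the bromo-bearing carbon at carbon path is favoured over the bromo-bearing carbon at nitrogen path, of the paths computed.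

A sceptic still has to ask what sets the two transition states apart. Has one of them travelled further along its path than the other? On the computed bond orders, the mean share of their change in bond order that the two forming bonds have made at the transition state of the bromo-bearing carbon at nitrogen path, 15%, and that at the transition state of the bromo-bearing carbon at carbon path, 14%, are about the same. And where do they stand on the way from the starting molecules to the ring? The transition state is early in both paths.

How evenly do the two new bonds share the work on each path? The synchronicity at the transition state of the bromo-bearing carbon at carbon path, 0.75, is smaller than that at the transition state of the bromo-bearing carbon at nitrogen path, 0.84. The crossed pairing deserves one question of its own: are its two new bonds level? At the transition state of the bromo-bearing carbon at nitrogen path, C1-C7 and N5-C8 are about equally far along.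

Do the two products stand apart in energy as well? The reaction energy in electronic energy between the separate, relaxed molecules of the two sides at ωB97M-V/def2-TZVP//B3LYP-D3(BJ)/def2-SVP in the gas phase on the bromo-bearing carbon at carbon path, -113.1 kcal/mol, is lower than that on the bromo-bearing carbon at nitrogen path, -110.0 kcal/mol.

One check remains, a second calculation of the two barriers. In that check, the barrier in electronic energy above the separated molecules at B3LYP-D3(BJ)/def2-SVP in the gas phase on the bromo-bearing carbon at nitrogen path, 7.3 kcal/mol, is higher than that on the bromo-bearing carbon at carbon path, 5.7 kcal/mol.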